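`O=[N+]([O-])c1cccc([C:7]([CH2:9][CH2:3][CH:4]=[CH2:1])=[CH2:5])c1`

The bond that has to be made is C1-C5 and the bond that has to be broken is C3-C9, in the step `O=[N+]([O-])c1cccc([C:7]([CH2:9][CH2:3][CH:4]=[CH2:1])=[CH2:5])c1>>O=[N+]([O-])c1cccc([C:7](=[CH2:9])[CH2:5][CH2:1][CH:4]=[CH2:3])c1`. Read along the chain from C5 through C7, C9, C3 and C4 to C1, and six carbon atoms appear. C5 and C1 are the methylene ends of the two double bonds of the reactant, and C9 and C3 are the two methylene groups that link C7 to C4. C7 also carries the benzene ring, which bears the nitro group at a meta position relative to C7; ring and nitro group stand outside the chain of six. Between the two drawings, C4-C3 rises to a double bond and C9-C7 rises to a double bond. C1-C4 drops to a single bond, and C7-C5 drops to a single bond. The step drawn here, read from left to right, is a Cope rearrangement. The molecules on the two sides of this step are the same, though atoms have changed places: the step is degenerate.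

The saddle point and the minima on both sides were optimised at B3LYP-D3(BJ)/def2-SVP. At the saddle point the six reacting atoms form a ring, and its shape is a chair. Every other level here is a single point on those structures. How high is the barrier for the optimised structures? What do the single points give? And how far does each of them stand from the geometry's own level?

What follows is electronic energy at B3LYP-D3(BJ)/def2-SVP in the gas phase, with each barrier counted from the reactant at its lowest located minimum, wherever nothing else is named. For the optimised structures the calculation yields a barrier that comes to 29.5 kcal/mol above the reactant at its lowest located minimum, in electronic energy at B3LYP-D3(BJ)/def2-SVP in the gas phase. The first single point brings a barrier that comes to 30.0 kcal/mol above the reactant at its lowest located minimum, in electronic energy at B3LYP/6-31G(d)//B3LYP-D3(BJ)/def2-SVP in the gas phase. The next two single points share a functional and differ in basis set. The first of this pair yields a barrier that comes to 32.8 kcal/mol above the reactant at its lowest located minimum, in electronic energy at M06-2X/6-311+G(d,p)//B3LYP-D3(BJ)/def2-SVP in the gas phase. The second of the pair yields a barrier that comes to 33.4 kcal/mol above the reactant at its lowest located minimum, in electronic energy at M06-2X/def2-TZVP//B3LYP-D3(BJ)/def2-SVP in the gas phase. A final pair, again with a shared functional and two basis sets, closes the series. Its first member brings a barrier that comes to 34.3 kcal/mol above the reactant at its lowest located minimum, in electronic energy at ωB97X-D/6-311+G(d,p)//B3LYP-D3(BJ)/def2-SVP in the gas phase. Its second member delivers a barrier that comes to 34.8 kcal/mol above the reactant at its lowest located minimum, in electronic energy at ωB97X-D/def2-TZVP//B3LYP-D3(BJ)/def2-SVP in the gas phase.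

Now the reaction energies, taken in the same order. The optimised minima carry a 0.3 kcal/mol reaction energy between the reactant and the product, each at its lowest located minimum, in electronic energy at B3LYP-D3(BJ)/def2-SVP in the gas phase, and the first single point carries a 0.3 kcal/mol reaction energy between the reactant and the product, each at its lowest located minimum, in electronic energy at B3LYP/6-31G(d)//B3LYP-D3(BJ)/def2-SVP in the gas phase. The next pair brings a 0.1 kcal/mol reaction energy between the reactant and the product, each at its lowest located minimum, in electronic energy at M06-2X/6-311+G(d,p)//B3LYP-D3(BJ)/def2-SVP in the gas phase and a 0.1 kcal/mol reaction energy between the reactant and the product, each at its lowest located minimum, in electronic energy at M06-2X/def2-TZVP//B3LYP-D3(BJ)/def2-SVP in the gas phase. The final pair brings a 0.1 kcal/mol reaction energy between the reactant and the product, each at its lowest located minimum, in electronic energy at ωB97X-D/6-311+G(d,p)//B3LYP-D3(BJ)/def2-SVP in the gas phase and a 0.1 kcal/mol reaction energy between the reactant and the product, each at its lowest located minimum, in electronic energy at ωB97X-D/def2-TZVP//B3LYP-D3(BJ)/def2-SVP in the gas phase.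

There remains the distance of each single point from the geometry's own level, and the order stays as it was. Going from B3LYP-D3(BJ)/def2-SVP to B3LYP/6-31G(d)//B3LYP-D3(BJ)/def2-SVP, in electronic energy in the gas phase, moves the barrier, counted from the reactant at its lowest located minimum, by 0.5 kcal/mol: the two values count as about the same. Turning to the first pair, going from B3LYP-D3(BJ)/def2-SVP to M06-2X/6-311+G(d,p)//B3LYP-D3(BJ)/def2-SVP, in electronic energy in the gas phase, raises the barrier, counted from the reactant at its lowest located minimum, by 3.3 kcal/mol. For the second member of that pair, going from B3LYP-D3(BJ)/def2-SVP to M06-2X/def2-TZVP//B3LYP-D3(BJ)/def2-SVP, in electronic energy in the gas phase, raises the barrier, counted from the reactant at its lowest located minimum, by 3.9 kcal/mol. In the final pair, going from B3LYP-D3(BJ)/def2-SVP to ωB97X-D/6-311+G(d,p)//B3LYP-D3(BJ)/def2-SVP, in electronic energy in the gas phase, raises the barrier, counted from the reactant at its lowest located minimum, by 4.8 kcal/mol. To close the series, going from B3LYP-D3(BJ)/def2-SVP to ωB97X-D/def2-TZVP//B3LYP-D3(BJ)/def2-SVP, in electronic energy in the gas phase, raises the barrier, counted from the reactant at its lowest located minimum, by 5.3 kcal/mol.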